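What sits at the reacting atoms in `CC(C)(C)[C:9](=[O:3])[CH-:4][N+:7]#[C:5]c1cccc(Cl)c1>>CC(C)(C)[c:9]1[o:3][c:5](-c2cccc(Cl)c2)[n:7][cH:4]1`? C9 is a carbonyl carbon: it carries a tert-butyl group and the doubly bonded O3, and its remaining bond goes to C4. C4 bears one hydrogen and a formal negative charge, and it stands between C9 and N7. N7 has a formal positive charge. C5 is triply bonded to N7 and carries a phenyl ring with a chlorine meta to C5.

As drawn, from left to right, this step is a ring closure of a C-acyl nitrile ylide to an oxazole.

Which bond is new? The atoms O3, C9, C4, N7 and C5 make up an open chain in the reactant. The one bond drawn as forming is C5-O3, which joins the two ends of that chain.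

What becomes of the bonds inside the chain? With the ring drawn in alternating single and double bonds, C9-O3 drops to a single bond and C4-C9 rises to a double bond. C5-N7 passes from a triple bond to a double bond.

Where do the formal charges go? The drawn product has none: the negative charge on C4 and the positive charge on N7 are both gone.

What does the new ring look like? The product holds a five-membered ring, an oxazole, in which O3 bridges C9 and C5.

Barriers from the reactant at its lowest located minimum, in electronic energy, in the gas phase, on geometries optimised at B3LYP-D3(BJ)/def2-SVP.

At M06-2X/def2-TZVP this step's barrier is 2.4 kcal/mol, at ωB97M-V/def2-TZVP 0.7 kcal/mol: a move by -1.7 kcal/mol.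

Computed alike, 53 steps of its class show a median move of -1.9 kcal/mol; the middle eight tenths reach from -3.2 kcal/mol to -1.3 kcal/mol: this step lies inside that span.

Take the barrier at M06-2X/def2-TZVP of a next step computed alike and add the median of its class; the barrier at ωB97M-V/def2-TZVP should lie within 1.3 kcal/mol of that: the sum lay that near in eight of ten or more of the steps counted.

Before anything is added, this step's two barriers stand 1.7 kcal/mol apart; the class's median added gives a sum of 0.5 kcal/mol, 0.2 kcal/mol away: within the allowance.

This step does not belong to the 53 steps counted.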